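Start with what sits on the reacting atoms in `OC[c:6]1[n:3][n:11][cH:10][n:4][n:8]1.C[C:2]#[CH:1]>>C[C:2]1=[CH:1][C@H:10]2[N:11]=[N:3][C@:6]1(CO)[N:8]=[N:4]2`. As drawn, from left to right, this step is a Diels-Alder reaction of an azine with an alkyne. The azine, `OC[c:6]1[n:3][n:11][cH:10][n:4][n:8]1`, is a six-membered ring of four nitrogens and two carbons. C6 carries a hydroxymethyl group and C10 carries a hydrogen, and each of these carbons has two ring nitrogens as neighbours: N3 and N8 on C6, N11 and N4 on C10. The alkyne, `[CH:1]#[C:2]C`, is propyne: C2 bears a methyl group and C1 bears a hydrogen. Two bonds form, C6-C2 and C10-C1, which joins the methyl-bearing alkyne carbon to the carbon with the hydroxymethyl group. In the product, `C[C:2]1=[CH:1][C@H:10]2[N:11]=[N:3][C@:6]1(CO)[N:8]=[N:4]2`, C6 and C10 are the bridgeheads of a bicyclic cage with three two-atom bridges: C2-C1, N3-N11 and N8-N4. C2-C1, a triple bond in the alkyne, is a double bond in the cage. N3-N11 rises to a double bond, as does N8-N4. C6-N3 drops to a single bond, as do C6-N8, N11-C10 and N4-C10. Nothing was optimised in a solvent model: the gas-phase geometries are kept, and the energy in such a model is computed on them as they are; one level serves throughout, B3LYP-D3(BJ)/def2-SVP, and the energies are electronic; every barrier is taken from the separated molecules. This step's barrier is 12.0 kcal/mol in a conductor-like polarizable continuum model of acetonitrile and 14.0 kcal/mol in the SMD (solvation model based on density) continuum model of acetonitrile, a shift of +2.0 kcal/mol with the change of model. With 57 steps of this class counted, the shift of the barrier has +2.0 kcal/mol as its median and +1.4 kcal/mol to +2.5 kcal/mol as the span of eight in ten; this step belongs to those counted and lies within that span. For a further step that belongs to this class, the class's rule gives that step's barrier in the SMD model of acetonitrile as the one in the conductor-like model of acetonitrile plus 2.0 kcal/mol, the margin being 0.6 kcal/mol, the span's greatest distance from the median; what the margin covers is the shift's spread among the counted steps, not a model's error. Put to this step, the rule gives 12.0 kcal/mol plus 2.0 kcal/mol, or 14.0 kcal/mol: to the tenth the barrier computed in the SMD model of acetonitrile; had nothing been added, 2.0 kcal/mol would lie between the two.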